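The reaction as drawn is `s1c(cc2c1cccc2)-c1cc(nc(N2CCN(C)CC2)n1)-[c:7]1cco[cH:9]1.[CH3:2]>>c1cccc2sc(cc12)-c1cc(nc(n1)N1CCN(C)CC1)[C:7]1C=CO[C@@H:9]1[CH3:2]`. C9 is a furan ring carbon that carries one hydrogen and stands next to the ring oxygen. Its other ring neighbour, C7, carries the pyrimidine ring. C2 is the carbon of the methyl radical. The piperazine and benzothiophene groups sit on the pyrimidine ring.

Which bonds change? C9-C2 forms, and C7-C9 becomes a single bond. The change drawn is an addition of a small carbon radical to a carbon of a five-membered aromatic ring.

What should this step cost? The forecaster reasoned that disrupting the furan ring would be cheap. It expected the unpaired electron on C7 to spread into the remaining double bond and into the pyrimidine ring. The pyrimidine should stabilise that radical and lower the barrier. The forecaster judged that a furan alpha carbon should offer a lower barrier than simple aromatic rings. It reasoned that the methyl radical would have to pyramidalise and that C9 would have to pucker, so a barrier would remain. The forecaster concluded that the transition state should be early, with the forming C9-C2 bond long.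

How far apart are C9 and C2 at the saddle point? The optimised structure shows a C9-C2 separation of 2.31 Å at the saddle point. The forecast of 2.31 Å for C9-C2 is exactly the calculated value. Next comes C9-C2 at 1.52 Å at the path's product end. Across the three structures, the other changing bond shows C7-C9 measuring 1.36 Å in the path's first minimum, then C7-C9 at 1.38 Å at the transition state and C7-C9 at 1.50 Å at the end of the path.

How large is the barrier? Values are gas-phase electronic energy, counted from the isolated molecules. The neural network potential OrbMol v2 provided both geometries and energies. The computation finds a 4.2 kcal/mol barrier. The blind forecast of 5.0 kcal/mol for the barrier lies 0.8 kcal/mol over the calculated value. One initial conformer underlies the barrier.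

Where does the step finish? The calculation arrives at a reaction energy that comes to -36.5 kcal/mol between the isolated, relaxed molecules of the two sides. The potential mimics ωB97M-V/def2-TZVPD. To agree with DFT on similar steps, the energy of the separated reactants was raised by four tenths of a kcal/mol.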